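The forecaster had the structures, the bonds that change and the medium in view, and it saw no number of the calculation. The reaction as drawn is `COC(=O)C[N+:9](=[CH2:3])[O-:4].CN(C)/[CH:7]=[CH:1]/C#N>>COC(=O)C[N:9]1[CH2:3][C@@H:7](N(C)C)[C@H:1](C#N)[O:4]1`. The step drawn here, read from left to right, is a 1,3-dipolar cycloaddition of a nitrone to an alkene. Partner A is `[CH2:3]=[N+:9]([O-:4])CC(=O)OC`, which bears C3, O4 and N9, and partner B is `CN(C)/[CH:7]=[CH:1]/C#N`, which bears C1 and C7. On the alkene, C7 carries the dimethylamino group and C1 carries the cyano group. C3 is a methylene end bound to N9, and N9 also carries the arm that ends in the ester group. Two bonds form, C3-C7 and O4-C1, and a five-membered ring closes through N9.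

The forecaster reasoned that the dimethylamino group pushed density toward C1 and that the cyano group withdrew it. The forecaster concluded that C1 was the electron-rich carbon and that C7 was the iminium-like one. The forecaster reasoned that the strongest pairing would be C3 with C1. The forecaster judged that the pairing as drawn left this bias partly unused. The barrier was therefore expected to stand above that of a well-matched pair, and the activated alkene and the small dipole should keep it in check. The forecaster expected C3-C7 to be the shorter forming bond, because C7 would offer the nitrone carbon its iminium-like character. O4-C1 should stay longer because the nitrone oxygen would be approaching an electron-rich carbon. The forecaster concluded that both bonds would be short of formed and that the transition state would be central.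

Now the calculation. As to the energies, the level is ωB97M-V/def2-TZVP//B3LYP-D3(BJ)/def2-SVP in the gas phase, the energies are given in electronic energy and a barrier is counted from the complex of the two partners, unless something else is named. The path runs in one stage, and the saddle point carries a single imaginary frequency of 526i cm-1. The climb to that point comes out as a barrier of 28.9 kcal/mol above the complex of the two partners, in electronic energy at ωB97M-V/def2-TZVP//B3LYP-D3(BJ)/def2-SVP in the gas phase. The blind forecast of 16.0 kcal/mol for the barrier in electronic energy above the complex of the two partners at ωB97M-V/def2-TZVP//B3LYP-D3(BJ)/def2-SVP in the gas phase proved 12.9 kcal/mol too low. Past the saddle point lies a reaction energy of -12.1 kcal/mol between the minima at the two ends of the path, in electronic energy at ωB97M-V/def2-TZVP//B3LYP-D3(BJ)/def2-SVP in the gas phase. In the frontier orbitals of the two partners, the gap from the HOMO of partner A to the LUMO of partner B at B3LYP-D3(BJ)/def2-SVP, 5.6 eV, is larger than the gap from the HOMO of partner B to the LUMO of partner A at B3LYP-D3(BJ)/def2-SVP, 5.2 eV.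

The geometry of the saddle point comes next, and the optimised structure has C3-C7 at 1.98 Å at the transition state. The forecast of 2.18 Å for C3-C7 proved 0.20 Å too long. The other new contact stands at O4-C1 at 2.12 Å. The forecast of 2.28 Å for O4-C1 proved 0.16 Å too long. The closed ring of the product has C3-C7 at 1.56 Å at the product end of the path and O4-C1 at 1.43 Å.

How far have the bonds come at the saddle point? For this question, bond orders are Wiberg bond orders in the IAO basis and charges are IAO charges, at B3LYP-D3(BJ)/def2-SVP. The computed structure has C3-C7 with a bond order of 0.53 at the transition state and O4-C1 with a bond order of 0.34. Within the partners it shows C3-N9 with a bond order of 1.25, C7-C1 with a bond order of 1.27 and N9-O4 with a bond order of 1.24. C3-C7 stands at 56% of its change in bond order, and O4-C1 stands at 36% of its change in bond order. Of the stretching of the two forming bonds in the imaginary mode, C3-C7 makes up 79%. Charge on the two partners comes to a net charge of 0.01 e on partner A at the transition state and a net charge of -0.01 e on partner B at the transition state. At the transition state, C3-C7 is further along than O4-C1. The two forming bonds have made 46% of their change in bond order on average at the transition state, with a synchronicity of 0.79 at the transition state. The blind forecast that the transition state would be central holds: the transition state is central.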